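Every bond stays in place through this step and every atom keeps its partners; your question, how such rings get past each other, concerns only the turning of one ring against its neighbour. Take `c1(c(ccc(c1)S(Nc1sncn1)(=O)=O)[O:1][c:5]1[c:6]([cH:9]c(cc1)Cl)-[c:2]1[cH:7]nnc[c:10]1[CH3:8])C#N`, case A, whose axis C2-C6 joins a pyridazine ring to a chlorinated benzene ring, and `[CH3:11][c:18]1[c:12]([cH:14]c2c(C(C)(C)CC(N2CC)=O)c1)-[c:16]1[c:15]([O:20]C(F)(F)F)ccc([cH:19]1)OCC(O)=O`, case B, whose axis C12-C16 joins a benzene ring fused to a lactam to a second benzene ring carrying an acid side chain. Each shows the passage of two joined aromatic rings through a common plane. Both axes carry one pattern of neighbours, and the difference lies in what stands behind it: the ether oxygen of case A leads on to a further benzene ring with a nitrile and a sulfonamide, the ether oxygen of case B ends in a trifluoromethyl group, and the methyl-bearing ring of case A holds adjacent nitrogens where case B has carbons. The origin of the geometries and energies is a neural network potential, OrbMol v2. Now walk through each drawing in turn, watching which edge of one ring meets which edge of the other.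

Of the four atoms beside the axis of case A, C5 bears an ether oxygen, C9 bears a hydrogen, C10 bears a methyl group and C7 bears a hydrogen. Going through the plane brings C10 of case A past C9 and C7 past C5. Where C10 of case A passes C9, the nearest approach is H8···H9 at 1.95 Å; where C7 of case A passes C5, the nearest approach is H7···O1 at 2.11 Å. The angle between the two ring planes of case A is about 75° in the first minimum, 8° in the transition state and about 60° in the second minimum. The torsion C10-C2-C6-C5 of case A measures -172° in the transition structure. In the first minimum C2-C6 of case A is 1.49 Å, at the saddle point 1.50 Å, in the second minimum 1.49 Å; in the first minimum the angle C7-C2-C6 of case A is 120°, at the saddle point 121°, in the second minimum 121°. Barriers start from the starting form, as gas-phase electronic energy. This path takes a climb of 18.6 kcal/mol to the saddle point for case A. A single starting conformer stands behind each barrier. The profile also holds a return barrier of case A of 15.3 kcal/mol, and the end of case A lies 3.3 kcal/mol above the start.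

The second drawing reads the same way, with the ethyl group on the lactam nitrogen and the paired methyl groups of the lactam ring standing well away from the turning bond. Around C12-C16 of case B, C15 bears an ether oxygen, C19 bears a hydrogen, C18 bears a methyl group and C14 bears a hydrogen. Going through the plane brings C18 of case B past C19 and C14 past C15. At the saddle point, where C18 of case B meets C19, H11···H19 is down to 1.87 Å; where C14 of case B passes C15, H14···O20 closes to 1.99 Å at the transition state. At the transition state the angle between the two ring planes of case B comes to 3°; it is about 65° in the first minimum and about 65° in the second minimum. The dihedral angle C18-C12-C16-C15 of case B measures 176° in the transition state. C12-C16 of case B reads 1.51 Å at the saddle, against 1.49 Å in the first minimum and 1.49 Å in the second minimum; at the saddle point the angle C18-C12-C16 of case B comes to 125°; it is 121° in the first minimum and 121° in the second minimum. The profile here contains a saddle point 13.4 kcal/mol above the start for case B, and the end of case B lies at 0.3 kcal/mol against the start, which counts as level. The potential approximates ωB97M-V/def2-TZVPD. Now set the pair side by side. Case B passes over a barrier 5.2 kcal/mol lower than that of case A. Look again at the nitrile, the chlorine, the thiadiazole ring and the acid side chain. These molecules differ in more than the groups next to the axis. One last caution concerns the search itself. A single saddle point was located per molecule, and more may exist.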